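In `[CH:2]#[N+:7][O-:1]` the carbon C2 carries one hydrogen and is joined to N7, which bears the oxide oxygen O1. In `[CH2:3]=[CH:4]SC` the carbon C4 carries the methylthio group, and its neighbour C3 is an unsubstituted methylene end.

Which bonds must change to reach `CS[C@H:4]1[CH:2]=[N:7][O:1][CH2:3]1`? C2-C4 forms and O1-C3 forms. C2-N7 drops to a double bond and C4-C3 drops to a single bond. The product holds a ring of five atoms, with the methylthio group on the carbon next to the carbon-nitrogen double bond.

What would one expect for the climb? The forecaster reasoned that sulfur would normally direct the unsubstituted carbon onto the dipole carbon. It reasoned that the orientation asked about should therefore be the disfavoured one, and that its barrier should lie somewhat above that of the unsubstituted parent. The forecaster thought that the small dipole and the open methylene end would keep this penalty small, and that donation from sulfur would help the transition state.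

And for the reaction energy? The forecaster argued that two pi bonds would be traded for two sigma bonds in an unstrained ring, and that the thioether should matter little to the balance.

A convention comes before any energy: unless something else is named, an energy here is an electronic energy at ωB97M-V/def2-TZVP on geometries from B3LYP-D3(BJ)/def2-SVP in the gas phase, and a barrier is counted from the separated molecules.

How high is the saddle point, whose reacting atoms form a ring of five atoms? The calculation finds a barrier in electronic energy above the separated molecules at ωB97M-V/def2-TZVP//B3LYP-D3(BJ)/def2-SVP in the gas phase that comes to 17.9 kcal/mol. The blind forecast of 13.0 kcal/mol for the barrier in electronic energy above the separated molecules at ωB97M-V/def2-TZVP//B3LYP-D3(BJ)/def2-SVP in the gas phase was 4.9 kcal/mol too low.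

On the energy of the whole step: the blind forecast of -47.0 kcal/mol for the reaction energy in electronic energy between the separate, relaxed molecules of the two sides at ωB97M-V/def2-TZVP//B3LYP-D3(BJ)/def2-SVP in the gas phase was exactly right, which counts as a hit.

What does the kind of energy do to the barrier? As for zero-point energy, going from electronic energy to electronic energy with zero-point energy at B3LYP-D3(BJ)/def2-SVP in the gas phase raises the barrier, counted from the separated molecules, by 1.3 kcal/mol. For the enthalpy, going from electronic energy to enthalpy at B3LYP-D3(BJ)/def2-SVP in the gas phase moves the barrier, counted from the separated molecules, by 0.3 kcal/mol, which counts as about the same. The free energy comes next, with a barrier in free energy (harmonic, 1 atm) above the separated molecules at ωB97M-V/def2-TZVP//B3LYP-D3(BJ)/def2-SVP in the gas phase that comes to 29.9 kcal/mol. With the low modes treated otherwise, the same saddle point has a barrier in free energy (low modes after Grimme, 1 atm) above the separated molecules at ωB97M-V/def2-TZVP//B3LYP-D3(BJ)/def2-SVP in the gas phase that comes to 30.3 kcal/mol.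

The standard state of a free energy for dissolved species is a fixed concentration of one mole per litre for every species, in place of a fixed gas pressure. On that standard state the computed value is a barrier in free energy (harmonic, 1 M) above the separated molecules at ωB97M-V/def2-TZVP//B3LYP-D3(BJ)/def2-SVP in the gas phase that comes to 28.0 kcal/mol.

What do other levels give on the same geometries? Side by side, with the saddle point and the minima on both sides kept as optimised at B3LYP-D3(BJ)/def2-SVP, the barrier in electronic energy above the separated molecules in the gas phase comes to 13.4 kcal/mol at B3LYP-D3(BJ)/def2-SVP, 15.6 kcal/mol at B3LYP-D3(BJ)/def2-TZVP, 20.5 kcal/mol at M06-2X/def2-TZVP, 13.4 kcal/mol at PBE0-D3(BJ)/def2-SVP and 17.9 kcal/mol at ωB97M-V/def2-TZVP.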